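In `COC(=O)c1ccc(S[C:3]([O:9][CH2:8][CH:5]=[CH2:7])=[S:1])cc1>>COC(=O)c1ccc(S[C:3](=[O:9])[S:1][CH2:7][CH:5]=[CH2:8])cc1`, one bond has to be made, S1-C7, and one has to be broken, O9-C8. As drawn, from left to right, this step is a [3,3] rearrangement of an O-allylic thiono compound to the S-allylic thiolo compound, drawn as one step.

The molecule on the left is a dithiocarbonate. Its central carbon, C3, carries three heteroatoms: S1 through a double bond, O9 through a single bond, and a second sulfur through a single bond. That second sulfur is bonded to a benzene ring, and the ring bears a methyl ester group in the para position. O9 holds the allyl group, in which the methylene carbon C8 is bonded to O9 and to C5, and C5 is joined by a double bond to the terminal methylene carbon C7. C5 carries one hydrogen, C7 and C8 carry two each, and the allyl group has no other substituent.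

The molecule on the right is a dithiocarbonate too, and an isomer of the first. Here C3 carries O9 through a double bond and two sulfur atoms through single bonds: S1 and the sulfur on the benzene ring. S1 holds the allyl group, bonded through C7, and C8 is the terminal methylene carbon.

S1, C3, O9, C8, C5 and C7 make a chain of six atoms in the reactant; the new bond joins the two ends of that chain, and the bond that is lost lies at its middle. C3-O9 rises to a double bond, and S1-C3 drops to a single bond. C8-C5 rises to a double bond, and C5-C7 drops to a single bond.

Reaction energies are differences between the reactant and the product, each at its lowest located minimum; all energies are electronic energies in the gas phase; the geometries come from B3LYP-D3(BJ)/def2-SVP and stay the same at both levels. The reaction energy of this step is -12.5 kcal/mol at M06-2X/def2-TZVP, -13.4 kcal/mol at ωB97M-V/def2-TZVP, a shift of -0.9 kcal/mol. For this class (344 counted steps), the shift has a median of -1.4 kcal/mol, eight of ten from -1.8 kcal/mol to -1.1 kcal/mol; this step, one of those counted, lies over that span. On a further step of the class, its reaction energy at M06-2X/def2-TZVP less 1.4 kcal/mol stands for the one at ωB97M-V/def2-TZVP, usually to within 0.4 kcal/mol, that span's farthest reach from its median; the margin is on the shift between the two levels alone, not on how accurate either level is. On this step: -12.5 kcal/mol less 1.4 kcal/mol gives -13.9 kcal/mol, where ωB97M-V/def2-TZVP gives -13.4 kcal/mol; 0.5 kcal/mol apart, outside the margin.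

How often such an estimate holds was counted on some computed cases of the class; for further cases it may hold less often.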